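In this case the substrate `O=[c:2]1[o:5][c:8](-c2ccccc2)[n:6][n:1]1-c1ccoc1` bears a phenyl group on C8 and a furan ring on N1, the furan being joined through a carbon that has no bond to the furan oxygen. C2 stands next to N1 and carries the exocyclic carbonyl oxygen, and O5 stands between C2 and C8. N6 bears no substituent and links C8 to N1. The ring thus runs C2, O5, C8, N6, N1 and back to C2; it is five-membered, and each of its atoms is labelled. The reaction as drawn is `O=[c:2]1[o:5][c:8](-c2ccccc2)[n:6][n:1]1-c1ccoc1>>O=[C:2]=[O:5].c1ccc([C:8]#[N+:6][N-:1]c2ccoc2)cc1`.

The right-hand side holds two species: carbon dioxide, `O=[C:2]=[O:5]`, and the open chain `c1ccc([C:8]#[N+:6][N-:1]c2ccoc2)cc1`. Reading across the arrow, C8-O5 breaks and N1-C2 breaks, and the ring is opened at two places. C2 keeps the carbonyl oxygen, C2-O5 rises to a double bond, and C2 ends with two oxygen neighbours and no nitrogen. On the other fragment, C8-N6 rises to a triple bond, and C8 ends bonded to the phenyl group and N6 alone. N6 and N1 stay joined, N1 keeps the furan ring, and the drawing places a formal positive charge on N6 and a formal negative charge on N1. The chain as a whole carries no net charge, and it runs from the phenyl group through C8, N6 and N1 to the furan ring. The five ring atoms and the carbonyl oxygen all reappear on the right, three in carbon dioxide and three in the chain. The phenyl group and the furan ring are spectators, for no bond of either stands among those that change. One molecule thus gives two. How high is the barrier to this fragmentation?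

Each number in a solvent rests on single points at the gas-phase geometries, in electronic energy at B3LYP-D3(BJ)/def2-SVP, and is set against the gas phase; the barrier is counted from the minimum at the reactant end of the path; up to 0.5 kcal/mol counts as about the same. The calculation gives the step a barrier of 53.2 kcal/mol in the gas phase. In the conductor-like model acetonitrile lowers the barrier by 3.4 kcal/mol and toluene lowers it by 1.7 kcal/mol. In SMD acetonitrile lowers the barrier by 3.0 kcal/mol and toluene lowers it by 1.3 kcal/mol. The conductor-like model and SMD lie within 0.5 kcal/mol of each other in the barrier, for each solvent. Charges are IAO charges. The labelled atoms are the five ring atoms as drawn, C2, O5, C8, N6 and N1, and at them C8-O5 and N1-C2 break, C8-N6 rises to a triple bond and C2-O5 rises to a double bond. At the transition state the labelled atoms bear about as much charge, signs aside, as at the reactant end of the path. Take 100 steps computed alike whose labelled atoms bear about as much charge, signs aside, at the transition state: acetonitrile in the conductor-like model lowers the barrier in 46 of them, leaves it about the same in 36 and raises it in 18; this step is among the 46 with the lower barrier; in SMD acetonitrile lowers this step's barrier. On the same geometries the more reliable ωB97M-V/def2-TZVP gives this step a gas-phase barrier of 60.3 kcal/mol.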